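Student: In `COC(=O)[C@@H:9](C)[C:4](=O)[CH:6]=[N+:2]=[N-:1]>>COC(=O)[C@@H:9](C)[CH:6]=[C:4]=O.[N:2]#[N:1]`, which bonds have to be made and broken, and what sits at the reacting atoms?

Tutor: C9-C6 forms, while C9-C4 and C6-N2 break. The step drawn here, read from left to right, is a Wolff rearrangement. Take the labelled reactant, `COC(=O)[C@@H:9](C)[C:4](=O)[CH:6]=[N+:2]=[N-:1]`. C4 is a ketone carbonyl carbon, joined to C9 on one side and to C6 on the other. C6 carries one hydrogen and the diazo unit, in which N2 is the central nitrogen with the formal positive charge and N1 the terminal nitrogen with the formal negative charge. C9 is a stereocentre: besides C4 it carries a hydrogen, a methyl group and the methyl ester group. In the step, C9 passes from C4 to C6. N2 leaves C6 with N1 still attached, and the pair departs as dinitrogen, `[N:2]#[N:1]`, with a triple bond between N2 and N1. C4-C6 rises to a double bond. The organic product is the ketene `COC(=O)[C@@H:9](C)[CH:6]=[C:4]=O`, in which C4 is doubly bonded to both C6 and its oxygen, and C6 carries C9 and one hydrogen.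

Nothing was optimised in a solvent model: the gas-phase geometries are kept, and the energy in such a model is computed on them as they are; each barrier stands above the reactant at its lowest located minimum; the level is B3LYP-D3(BJ)/def2-SVP throughout, and the kind of energy is electronic. From a conductor-like polarizable continuum model of acetonitrile to the SMD (solvation model based on density) continuum model of acetonitrile this step's barrier goes from 47.0 kcal/mol to 47.7 kcal/mol, a shift of +0.7 kcal/mol with the change of model. In the class as counted, 110 steps, the median shift of the barrier is +0.6 kcal/mol; eight of ten lie between +0.3 kcal/mol and +0.8 kcal/mol; this step is one of the counted; it lies within that span. Where a further step of this class comes in, add 0.6 kcal/mol to its barrier in the conductor-like model of acetonitrile to estimate the one in the SMD model of acetonitrile, the margin being 0.3 kcal/mol, the span's greatest distance from the median; such a margin leaves each model's own error aside. For the step at hand, 47.0 kcal/mol plus 0.6 kcal/mol gives 47.6 kcal/mol, beside 47.7 kcal/mol computed in the SMD model of acetonitrile, and that leaves 0.1 kcal/mol, inside the margin; with nothing added the gap would be 0.7 kcal/mol. On the same geometries the more reliable ωB97M-V/def2-TZVP puts this step's gas-phase barrier 10.6 kcal/mol lower than B3LYP-D3(BJ)/def2-SVP does.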